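Start with what the forecaster could see. It had the structures, the bonds that change, the level, the medium and the question being asked. It had not one number of the calculation: the barrier, the lengths and the saddle point were all hidden from it. You are about to stand where it stood, so read the drawing slowly before anything moves. The step on the board is `O=[N+]([O-])c1cccc(C[C:1][Cl:8])c1.C[SiH3:4]>>C[SiH2:4][C@@H:1](Cc1cccc([N+](=O)[O-])c1)[Cl:8]`. The step drawn here, read from left to right, is an insertion of a singlet carbene into the Si-H bond of a hydrosilane. Partner A is `O=[N+]([O-])c1cccc(C[C:1][Cl:8])c1`, which bears C1 and Cl8, and partner B is `C[SiH3:4]`, which bears H4 and Si4.

What can you read off these structures? C1 is bonded to Cl8 and to a methylene carbon, and that carbon is bonded to a six-membered ring bearing a nitro group. Si4 carries a methyl group and three hydrogens, H4 among them. Which bonds must change? C1-Si4 forms, C1-H4 forms and Si4-H4 breaks, so in the product C1 has four neighbours: Si4, the former H4, Cl8 and the methylene carbon.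

Now follow the forecaster. How high should the barrier be? The forecaster reasoned that the chlorine lone pairs would donate into the empty p orbital on C1 and make that carbon less electrophilic. It expected a real barrier above the complex of the two partners. It guessed a figure for that barrier. And where should the saddle point lie along the path? The forecaster reasoned that the step would release a great deal of energy, since two strong bonds would replace one and the carbene would be consumed. It concluded that the transition state should be early. An early saddle point would leave Si4-H4 slightly stretched from its normal length, and C1-Si4 would still stand beyond its final bond length. The forecaster guessed a length for each of these two bonds.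

Now the calculation takes over, and you need its terms: barriers are counted from the complex of the two partners; unless something else is named they are given in electronic energy, in the gas phase, at ωB97M-V/def2-TZVP//B3LYP-D3(BJ)/def2-SVP. How high is the climb? The calculation gives a 1.9 kcal/mol barrier in electronic energy above the complex of the two partners at ωB97M-V/def2-TZVP//B3LYP-D3(BJ)/def2-SVP in the gas phase. The blind forecast of 5.0 kcal/mol for the barrier in electronic energy above the complex of the two partners at ωB97M-V/def2-TZVP//B3LYP-D3(BJ)/def2-SVP in the gas phase came out 3.1 kcal/mol too high. The far end of the path comes next, with a reaction energy of -85.9 kcal/mol in electronic energy between the minima at the two ends of the path at ωB97M-V/def2-TZVP//B3LYP-D3(BJ)/def2-SVP in the gas phase.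

What does the saddle point look like? The optimised structure has a single imaginary frequency of 92i cm-1. Which stretches carry that mode? C1-Si4 makes up 52% of the stretching of the three forming and breaking bonds in the imaginary mode, while C1-H4 makes up 48% of the stretching of the three forming and breaking bonds in the imaginary mode. For the bond that breaks, Si4-H4 makes up 0% of the stretching of the three forming and breaking bonds in the imaginary mode.

Take the distances one bond at a time, beginning with the bond to silicon. The path runs through C1-Si4 at 2.80 Å at the transition state and ends with C1-Si4 at 1.92 Å at the product end of the path. Here is how that distance was judged. The blind forecast of 2.55 Å for C1-Si4 at the transition state came out 0.25 Å too short. What about the bond that breaks? The computed path starts with Si4-H4 at 1.49 Å at the reactant end of the path and passes through Si4-H4 at 1.51 Å at the transition state. The forecast of 1.68 Å for Si4-H4 came out 0.17 Å too long. The bond from carbon to hydrogen completes the set, with C1-H4 at 1.94 Å and C1-H4 at 1.10 Å at the product end of the path.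

Distances alone leave you short of electrons, so turn to those. Charges are IAO charges and bond orders are Wiberg bond orders in the IAO basis, at B3LYP-D3(BJ)/def2-SVP. Which way does charge run? Look at the frontier orbitals: the gap from the HOMO of partner A to the LUMO of partner B at B3LYP-D3(BJ)/def2-SVP, 7.6 eV, is larger than the gap from the HOMO of partner B to the LUMO of partner A at B3LYP-D3(BJ)/def2-SVP, 5.9 eV. At the saddle point, partner A has taken up 0.09 e of charge at the transition state, and partner B has given up 0.09 e of charge at the transition state.

How far have the bonds come? The transition state carries a C1-Si4 bond order of 0.14 at the transition state and a C1-H4 bond order of 0.15. The two remaining bonds on your list stand at an Si4-H4 bond order of 0.79 and a C1-Cl8 bond order of 1.24. Put these on a common scale. C1-Si4 stands at 15% of its change in bond order, and C1-H4 stands at 15% of its change in bond order. For the bond that breaks, Si4-H4 stands at 15% of its change in bond order. On average the three forming and breaking bonds stand at 15% of their change in bond order. The blind forecast that the transition state would be early holds: the saddle point is early.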